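`C[Si](C)(C)[C@@H:8]1[C:7](=O)[CH:6]=[C:1]1OC(F)(F)F>>C[Si](C)(C)/[CH:8]=[C:1](\OC(F)(F)F)[CH:6]=[C:7]=O`

`COC[C:1]1=[CH:6][C:7](=O)[C@@H:8]1[Si](C)(C)C>>COC/[C:1]([CH:6]=[C:7]=O)=[CH:8]\[Si](C)(C)C`

The two reactions shown share their class: either one, taken from left to right as drawn, is an electrocyclic ring opening of a cyclobutenone to a vinylketene.

The single change between the two structures is the group on C1: the trifluoromethoxy member carries a trifluoromethoxy group there, and the methoxymethyl member carries a methoxymethyl group. The left-hand side of each reaction is a cyclobutenone, a four-membered ring of C1, C6, C7 and C8. In this ring C7 is the carbonyl carbon, C6 and C1 share a double bond, and C8 bears a trimethylsilyl group and a hydrogen. The right-hand side of each reaction is an open-chain vinylketene. Its ketene unit consists of C6, C7 and the oxygen on C7, and its vinyl unit consists of C1 and C8, with the trimethylsilyl group on C8. In both members C7-C8 breaks, and the right-hand side has no ring. C7-C6 rises to a double bond, C1-C8 rises to a double bond, and C6-C1 drops to a single bond. The changed group stands on C1 on both sides, and C1 is an atom whose bonds change, as an end of C6-C1 and of C1-C8. In the trifluoromethoxy member an oxygen joins the group to C1, and in the methoxymethyl member a methylene carbon does. C1 is no end of C7-C8; it is next to C8, one end of that bond.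

Structures are not part of the comparison: reactants and products are those optimised at B3LYP-D3(BJ)/def2-SVP for both levels; a difference of 1.0 kcal/mol or less is too close to call; above that, the lower reaction energy is the more negative or less positive one; the four reaction energies are electronic energies, computed for the gas phase; for both members the reaction energy is taken between the reactant and the product, each at its lowest located minimum, right-hand side less left-hand side.

Taken at B3LYP/def2-SVP, the reaction energy is -2.2 kcal/mol in the trifluoromethoxy member's case and -4.2 kcal/mol in the methoxymethyl member's; the two differ by 2.0 kcal/mol, with the methoxymethyl member the lower.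

At B3LYP-D3(BJ)/def2-SVP the reaction energy of the trifluoromethoxy member is -2.5 kcal/mol and that of the methoxymethyl member -3.8 kcal/mol: a difference of 1.3 kcal/mol, and the methoxymethyl member lies lower.

The difference, the methoxymethyl member's reaction energy less the trifluoromethoxy member's, is what a formal exchange would cost or give: the methoxymethyl member's reaction forwards together with the trifluoromethoxy member's backwards.

The step from B3LYP/def2-SVP to B3LYP-D3(BJ)/def2-SVP changes the reaction energy of the trifluoromethoxy member by -0.3 kcal/mol and that of the methoxymethyl member by +0.4 kcal/mol; with its sign, the difference is -2.0 kcal/mol before and -1.3 kcal/mol after the change, 0.7 kcal/mol apart.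

The count for this class covers 350 pairs built from 307 reactions: this change of level shifts a reaction energy by 0.6 kcal/mol and the difference within a pair by 0.4 kcal/mol, median sizes; in eight pairs out of ten the difference changes by at most 0.8 kcal/mol; 253 pairs can be ranked at B3LYP/def2-SVP, and at B3LYP-D3(BJ)/def2-SVP the ranking is unchanged in 238, reversed in none and lost, as too close, in 15; this pair was itself counted.

Looking ahead to the next pair of this class, the difference at B3LYP/def2-SVP serves as the estimate at B3LYP-D3(BJ)/def2-SVP, to within 0.8 kcal/mol eight times out of ten; in 238 of the 253 ranked pairs the lower member stays the same; for a single reaction energy the median shift is 0.6 kcal/mol, above the difference's 0.4 kcal/mol yet under two times that; the accuracy of either level is not what these counts test.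

Carried over unchanged, this pair's difference would be off by 0.7 kcal/mol, within the 0.8 kcal/mol allowed; the methoxymethyl member stays the lower member, at B3LYP/def2-SVP and at B3LYP-D3(BJ)/def2-SVP.

How often such an estimate holds was counted on some computed cases of the class; for further cases it may hold less often.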